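How close can someone come to the barrier and the transition state of this step from the structures alone?

Let us begin with what the forecaster could see, and what not. The forecaster saw the structures, the bonds that change, the level of theory, the medium and the question asked. It saw no number of the calculation. You can stand in the same place, so here is the step as drawn: `C[S@@:7]([CH2:9][CH3:4])=[N:2]C(=O)c1ccc(C(F)(F)F)cc1>>[CH2:4]=[CH2:9].C[S:7][NH:2]C(=O)c1ccc(C(F)(F)F)cc1`.

As drawn, from left to right, this step is a syn elimination of a sulfilimine over five centres, the nitrogen taking the beta hydrogen, giving an alkene and a sulfenamide.

Read the left side slowly. S7 carries a methyl group, an ethyl group and a double bond to N2. The ethyl group is joined to S7 through C9, and its far carbon, C4, bears H4. N2 carries a benzoyl group with a trifluoromethyl group in the para position of the ring. Now read the right side. C4 and C9 have left as the alkene, and the former H4 sits on N2, which now has a single bond to S7. So H4-N2 forms, H4-C4 and C9-S7 break, N2-S7 drops to a single bond, and C4-C9 rises to a double bond.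

From here the forecaster reasoned toward a picture. The forecaster pictured N2 reaching over to H4 and C9-S7 stretching until it broke. It reasoned that the benzoyl group and its trifluoromethyl group would pull electron density from N2 and make it a poorer base for H4. That pull should raise the barrier. Against that the forecaster argued that the sulfur-nitrogen unit would be more polarized and more basic than a sulfoxide oxygen. It reasoned that the C9-S7 bond to the ethyl group would be long and weak and easy to cleave. The forecaster concluded that the barrier would lie a little below what a simple sulfoxide would need. For the geometry the forecaster expected a fairly synchronous passage over one barrier. It expected C9-S7 and H4-C4 to be stretched at the transition state with H4 lying between C4 and N2. The forecaster judged the transition state to be central since neither bond should be nearly broken or barely perturbed.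

Now we can turn to the numbers, one question at a time. What follows is electronic energy at ωB97M-V/def2-TZVP on geometries from B3LYP-D3(BJ)/def2-SVP in the gas phase wherever nothing else is named, with each barrier counted from the minimum at the reactant end of the path. Start with the two ends of the path: the calculation has a reaction energy in electronic energy between the minima at the two ends of the path at ωB97M-V/def2-TZVP//B3LYP-D3(BJ)/def2-SVP in the gas phase that comes to 3.2 kcal/mol. The climb between them is the next question, and here the step needs a 37.1 kcal/mol barrier in electronic energy above the minimum at the reactant end of the path at ωB97M-V/def2-TZVP//B3LYP-D3(BJ)/def2-SVP in the gas phase. The blind forecast of 29.5 kcal/mol for the barrier in electronic energy above the minimum at the reactant end of the path at ωB97M-V/def2-TZVP//B3LYP-D3(BJ)/def2-SVP in the gas phase lies 7.6 kcal/mol under the calculated value.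

Next, the geometry, taking the bonds to H4 in turn. The optimised reactant has H4-C4 measuring 1.10 Å at the reactant end of the path. Next comes H4-C4 measuring 1.31 Å at the transition state. The forecast of 1.38 Å for H4-C4 is 0.07 Å longer than the calculated value and counts as a hit.

Move along the chain to sulfur. The carbon-sulfur bond enters with C9-S7 measuring 1.85 Å at the reactant end of the path, and the computed saddle point has C9-S7 measuring 2.41 Å at the transition state. The forecast of 2.30 Å for C9-S7 is 0.11 Å shorter than the calculated value and counts as a hit.

On the nitrogen side stands H4-N2 measuring 1.39 Å, and the path closes with H4-N2 measuring 1.02 Å at the product end of the path.

What kind of saddle point is this? The structure has a single imaginary frequency of 1115i cm-1, and the path runs in one stage. Of the stretching of the three forming and breaking bonds in the imaginary mode, H4-N2 makes up 53%. Of the stretching of the three forming and breaking bonds in the imaginary mode, H4-C4 makes up 46%. Of the stretching of the three forming and breaking bonds in the imaginary mode, C9-S7 makes up 0%.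

That leaves the last question, how far each bond has come. By bond order is meant the Wiberg bond order in the IAO basis, by charge the IAO charge, at B3LYP-D3(BJ)/def2-SVP. The three bonds in play show a bond order of 0.39 for H4-N2 at the transition state, a bond order of 0.51 for H4-C4 and a bond order of 0.43 for C9-S7. Between the two carbons stands a bond order of 1.38 for C4-C9. H4-N2 has covered 44% of the way to its product bond order. H4-C4 has covered 47% of the way to its product bond order. C9-S7 has covered 52% of the way to its product bond order. On average the three forming and breaking bonds stand at 47% of their change in bond order. The blind forecast that the transition state would be central holds: the transition state is central.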